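Let us start with what you can read straight off the two drawn molecules. The first is `C/[N+:9]([CH2-:8])=[CH:6]/C#N`. Its nitrogen N9 carries a formal positive charge and a methyl group. On one side of N9 stands the methylene end C8, drawn with a formal negative charge. On the other side stands C6, which bears a cyano group and one hydrogen. The second molecule is `CS(=O)(=O)/[CH:2]=[CH:1]/C`. It has a carbon-carbon double bond between C1 and C2. C1 holds a methyl group, and C2 holds the methylsulfonyl group.

Now look at the product, `CS(=O)(=O)[C@@H:2]1[CH2:8][N:9](C)[C@@H:6](C#N)[C@H:1]1C`. What has been made? A saturated ring of five atoms, one of them nitrogen. To get there, C6-C1 forms and C8-C2 forms. That puts the carbon with the cyano group next to the carbon with the methyl group, and the methylene carbon next to the carbon with the sulfonyl group. C1-C2 and C6-N9 each drop to a single bond, as the drawing shows. The shape of the transition state in the calculation is endo.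

Three things are open, and you can put them as questions. Do the two new bonds change one by one or as a pair? Where on the path does the transition state lie? And how high is the barrier?

To follow the path you need two conventions. On energies: unless something else is named, an energy here is an electronic energy at B3LYP-D3(BJ)/def2-SVP in the gas phase, and a barrier is counted from the complex of the two partners. On bonds: bond orders are Wiberg bond orders in the IAO basis.

Begin at the reactant end and look at the two pairs of carbon atoms that are to be joined. How far apart are they, and what has it cost? In the calculation, at 3% of the stretch of the path in which the bonds change the electronic energy at B3LYP-D3(BJ)/def2-SVP in the gas phase is 2.5 kcal/mol above the complex of the two partners, with C6-C1 at 2.91 Å (bond order 0.08), C8-C2 at 2.84 Å (0.07).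

Walk on toward the top and keep your eye on the same two distances. Where is the top? In the computed path, the transition state comes at 43% of the stretch of the path in which the bonds change. And how does that place rank? Judged by how far the bond changes have come, the transition state is early.

How high is it there? The path's own level puts the saddle point at a barrier in electronic energy above the complex of the two partners at B3LYP-D3(BJ)/def2-SVP in the gas phase that comes to 5.6 kcal/mol. A single-point energy on the same geometry yields a barrier in electronic energy above the complex of the two partners at ωB97M-V/def2-TZVP//B3LYP-D3(BJ)/def2-SVP in the gas phase that comes to 6.1 kcal/mol.

Now go past the top, to the product side. Look once again at the two distances and their bond orders, and at the sign of the energy. Here at 75% of the stretch of the path in which the bonds change the electronic energy at B3LYP-D3(BJ)/def2-SVP in the gas phase is 7.0 kcal/mol below the complex of the two partners, with C6-C1 at 2.00 Å (bond order 0.68), C8-C2 at 1.96 Å (0.71).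

That leaves the question of sequence. Is there a stop anywhere along the way? The path has a single stage. And for the two new bonds themselves, along the path C6-C1 and C8-C2 change together.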